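Two bonds have to break in `C=[C:1]1[O:4][CH2:3][C:2]1(C)C>>C=[C:1]=[C:2](C)C.[O:4]=[CH2:3]`: C2-C3 and C1-O4. C2-C1 rises to a double bond, and C3-O4 rises to a double bond. The reactant `C=[C:1]1[O:4][CH2:3][C:2]1(C)C` is drawn as a four-membered ring of C1, O4, C3 and C2, with a methylene group on C1 and two methyl groups on C2. This ring opens into two molecules: `C=C=C(C)C`, which carries the methylene group and both methyl groups, and `[CH2:3]=[O:4]`, which is built from C3 and O4. Of the four ring bonds, two are lost and the other two remain as double bonds.

The path between these ends passes through a saddle point, where the reacting atoms form a ring of four atoms. That saddle point and the minima on both sides were optimised at B3LYP-D3(BJ)/def2-SVP; each other level in this account is a single point on those structures. Three questions are open. What barrier and reaction energy does the level of the geometry give? What do the other two levels give? How far does each of those barriers lie from the barrier at the level of the geometry?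

Take the level of the geometry. The level is B3LYP-D3(BJ)/def2-SVP in the gas phase and the energies are given in electronic energy, unless something else is named; a barrier is counted from the minimum at the reactant end of the path. For the opening of the ring the calculation finds a 78.8 kcal/mol barrier in electronic energy above the minimum at the reactant end of the path at B3LYP-D3(BJ)/def2-SVP in the gas phase. The whole step carries a reaction energy of 23.6 kcal/mol in electronic energy between the minima at the two ends of the path at B3LYP-D3(BJ)/def2-SVP in the gas phase.

What does M06-2X/def2-TZVP give on those structures? The opening of the ring comes out with an 80.2 kcal/mol barrier in electronic energy above the minimum at the reactant end of the path at M06-2X/def2-TZVP//B3LYP-D3(BJ)/def2-SVP in the gas phase. The step carries a reaction energy of 24.5 kcal/mol in electronic energy between the minima at the two ends of the path at M06-2X/def2-TZVP//B3LYP-D3(BJ)/def2-SVP in the gas phase. How far is this barrier from the one at the level of the geometry? In electronic energy in the gas phase, the change from B3LYP-D3(BJ)/def2-SVP to M06-2X/def2-TZVP//B3LYP-D3(BJ)/def2-SVP raises the barrier, counted from the minimum at the reactant end of the path, by 1.4 kcal/mol.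

What, then, does ωB97M-V/def2-TZVP give? Here the computed opening of the ring has an 80.4 kcal/mol barrier in electronic energy above the minimum at the reactant end of the path at ωB97M-V/def2-TZVP//B3LYP-D3(BJ)/def2-SVP in the gas phase. For the whole step there is a reaction energy of 26.1 kcal/mol in electronic energy between the minima at the two ends of the path at ωB97M-V/def2-TZVP//B3LYP-D3(BJ)/def2-SVP in the gas phase. And the distance from the level of the geometry? In electronic energy in the gas phase, the change from B3LYP-D3(BJ)/def2-SVP to ωB97M-V/def2-TZVP//B3LYP-D3(BJ)/def2-SVP raises the barrier, counted from the minimum at the reactant end of the path, by 1.6 kcal/mol.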